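`Clc1ccc([N+:2]([BH3-:9])=[CH2:8])cc1>>Clc1ccc([N:2]([BH2:9])[CH3:8])cc1`

`COc1ccc([N+:2]([BH3-:9])=[CH2:8])cc1>>COc1ccc([N:2]([BH2:9])[CH3:8])cc1`

The two reactions drawn here belong to one class: read from left to right, each is a hydride shift from boron to carbon in the Lewis adduct of a borane and an imine.

One change separates the two structures: the para substituent of the aryl ring on N2, chlorine in the 4-chlorophenyl member and methoxy in the 4-methoxyphenyl member. Everything else is drawn alike in the two. Each reactant has N2 as a formally cationic nitrogen carrying three groups: the aryl ring, a methylene end C8 joined by a double bond, and a formally anionic boron B9 with three hydrogens. H9 is one of those three hydrogens. Bond changes: H9-C8 forms, B9-H9 breaks, and C8-N2 drops to a single bond. So H9 ends up on C8, having started on B9, and these are the two atoms flanking N2. B9-N2 is drawn as a single bond on both sides. Where the change sits: the aryl ring is attached directly to N2, which is bonded to both C8 and B9 and itself neither gains nor loses a neighbour. The chlorine or methoxy group stands on the ring carbon para to the one bearing N2. Products: neutral amines in which N2 holds the same aryl ring, a methyl group built on C8, and B9 with its two remaining hydrogens.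

Each structure is optimised at B3LYP-D3(BJ)/def2-SVP, and the harmonic frequencies are computed on it at the same level; the barriers are given at B3LYP-D3(BJ)/def2-SVP, in the gas phase, all of them; either member's barrier starts from the reactant at its lowest located minimum; which barrier is the lower is said only for gaps over 1.0 kcal/mol; 298.15 K and 1 atm, ideal gas, are the conditions of the free energies.

In electronic energy, the 4-chlorophenyl member has a barrier of 26.6 kcal/mol and the 4-methoxyphenyl member one of 28.0 kcal/mol: the two lie 1.4 kcal/mol apart, and the 4-chlorophenyl member has the lower barrier.

The 4-chlorophenyl member's barrier stands at 25.4 kcal/mol and the 4-methoxyphenyl member's at 26.5 kcal/mol in free energy: the 4-chlorophenyl member has the lower barrier, by 1.1 kcal/mol.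

The change from electronic energy to free energy moves the 4-chlorophenyl member's barrier by -1.2 kcal/mol and the 4-methoxyphenyl member's by -1.5 kcal/mol; taken as the 4-methoxyphenyl member's barrier less the 4-chlorophenyl member's, the gap is +1.4 kcal/mol in electronic energy and +1.1 kcal/mol in free energy, a move of 0.3 kcal/mol.

With 130 pairs of 95 reactions of this class counted, by size, the median move is 0.8 kcal/mol for a barrier and 0.6 kcal/mol for a gap, and eight gaps of ten move by 1.3 kcal/mol or less; counted over the 83 pairs whose gap is called in electronic energy: the same order in free energy in 74, the other order in none, too close to call in 9; this pair is one of those counted.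

Should a further pair of this class come up, carry the gap over from electronic energy to free energy unchanged and allow 1.3 kcal/mol, which covers eight cases of ten; a barrier by itself moves by 0.8 kcal/mol in the median, more than a gap (0.6 kcal/mol) but less than twice as far; the 1.3 kcal/mol comes from the spread of the gaps' moves and says nothing of the error of the harmonic treatment.

For this pair the gap's move is 0.3 kcal/mol: within the 1.3 kcal/mol that covers eight cases of ten; and the order stands: the lower barrier is the 4-chlorophenyl member's in electronic energy and in free energy.

How often such an estimate holds was counted on some computed cases of the class; for further cases it may hold less often.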